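Question: how does `[CH3:6][C:1](=[O:5])N[CH:2]=[O:4]` pass into `C=C1N[C@@H](O)O1`, in what sequence do its bonds change, where does the transition state lie, and how high is the barrier?

The drawn structures come first. In the reactant a nitrogen atom links two carbonyl groups. One is a formyl group, made of carbon C2 and oxygen O4. The other is an acetyl group, made of carbon C1, oxygen O5 and the methyl carbon C6, which carries the hydrogen H6. The labelled reaction is `N([CH:2]=[O:4])[C:1](=[O:5])[CH3:6]>>N1[C@@H:2]([OH:4])[O:5][C:1]1=[CH2:6]`. In the product the former H6 stands on O4 as a hydroxyl group, C2 has four single bonds, and C6 is a methylene end outside a ring of four atoms: nitrogen, C2, O5 and C1. Two bonds form, O4-H6 and O5-C2. One bond, C6-H6, breaks. Of the others, C6-C1 rises to a double bond, C1-O5 drops to a single bond, and C2-O4 drops to a single bond. The reacting atoms form a ring of six atoms at the transition state.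

What would one expect from these structures alone? The forecaster reasoned that the hydrogen transfer would come ahead of the ring closure. It reasoned that removing H6 from the methyl group would push negative charge toward O5 and so make that oxygen able to attack C2. It thought that placing H6 on O4 would at once make C2 readier to be attacked. The forecaster expected the ring bond to be the reluctant one, closing only once the hydrogen had largely arrived. The forecaster inferred from such a gap a flatter region and then a separate descent, so it guessed a path in two stages. The forecaster judged the small ring and the loss of both amide groups to be costly, so the transition state should be late. The barrier was expected to lie beyond ordinary thermal reach.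

Now the path itself, from the reactant end onward. On conventions: by bond order is meant the Wiberg bond order in the IAO basis, by charge the IAO charge, and what follows is electronic energy at B3LYP-D3(BJ)/def2-SVP in the gas phase wherever nothing else is named, with each barrier counted from the minimum at the reactant end of the path. The thing to look at near the start of the stretch is where H6 stands between C6 and O4, and how distant O5 is from C2: at 1% of the stretch of the path in which the bonds change the electronic energy at B3LYP-D3(BJ)/def2-SVP in the gas phase is 48.2 kcal/mol above the minimum at the reactant end of the path, with O4-H6 at 1.96 Å (bond order 0.04), O5-C2 at 2.32 Å (0.04), C6-H6 at 1.10 Å (0.87). Next comes the question of sequence. For the two bonds to hydrogen, along the path C6-H6 and O4-H6 change together; in detail, C6-H6 reaches half of its change at 24% of the stretch of the path in which the bonds change, and O4-H6 reaches half of its change at 26% of that stretch. For the ring bond, O5-C2 reaches half of its change at 56% of that stretch. On the sequence: the blind forecast that O4-H6 would change before O5-C2 along the path holds: along the path O5-C2 lags behind O4-H6.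

Where is the top of the path? The calculation finds that the transition state lies at 38% of the stretch of the path in which the bonds change. There, O4-H6 is further along than O5-C2 at the transition state. On its position: the blind forecast that the transition state would be late holds: judged by how far the bond changes have come, the transition state is late.

Beyond the top the bond to watch is the one that closes the ring, with the hydrogen now to be sought at the oxygen: at 76% of the stretch of the path in which the bonds change the electronic energy at B3LYP-D3(BJ)/def2-SVP in the gas phase is 84.3 kcal/mol above the minimum at the reactant end of the path, with O4-H6 at 0.99 Å (bond order 0.78), O5-C2 at 1.80 Å (0.63), C6-H6 at 2.25 Å (0.05). On the shape of the path: the blind forecast that the path would run in two stages does not hold: along the path the bonds change in one stage.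

How high is the climb? The calculation gives a barrier of 94.3 kcal/mol in electronic energy above the minimum at the reactant end of the path at B3LYP-D3(BJ)/def2-SVP in the gas phase. A second treatment on the same geometry gives a barrier of 91.4 kcal/mol in electronic energy above the minimum at the reactant end of the path at ωB97M-V/def2-TZVP//B3LYP-D3(BJ)/def2-SVP in the gas phase. On the height: the blind forecast of 58.0 kcal/mol for the barrier in electronic energy above the minimum at the reactant end of the path at B3LYP-D3(BJ)/def2-SVP in the gas phase came out 36.3 kcal/mol too low.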